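`F[C:5]F.O=C(C(F)(F)F)[C:4]1=[CH:2]CCC1`

C5 carries two fluorines and no hydrogen. C4 carries a carbonyl group, and that carbonyl carbon in turn bears a trifluoromethyl group. C2, the other end of the double bond, carries one hydrogen. The alkene lies in a five-membered ring, and the remaining three ring atoms are methylene groups. The reaction as drawn is `F[C:5]F.O=C(C(F)(F)F)[C:4]1=[CH:2]CCC1>>O=C(C(F)(F)F)[C@@:4]12CCC[C@@H:2]1[C:5]2(F)F`.

As drawn, from left to right, this step is an addition of a singlet carbene to an alkene (cyclopropanation).

Partner A is `F[C:5]F`, which bears C5, and partner B is `O=C([C:4]1=[CH:2]CCC1)C(F)(F)F`, which bears C2 and C4.

What has to change? C5-C4 and C5-C2 form, and C4-C2 drops to a single bond. Nothing else in the drawing is made or broken. That leaves open whether anything stands between the two ends of the path, and whether one of the new bonds comes first.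

Does an intermediate interrupt the path? The path runs in one stage.

How does the saddle point look? It has the s-cis shape: the oxygen of the carbonyl group on C4 stands on the same side of its bond to C4 as the double bond C4-C2. The optimised structure has a single imaginary frequency of 291i cm-1 and 2.61 Å for C5-C4 and 2.08 Å for C5-C2 at the transition state.

Which of the new bonds changes first? As for the sequence, along the path C5-C2 changes before C5-C4.

How far has each bond come? The bond orders are of Wiberg's kind, in the IAO basis and the charges are IAO charges, at B3LYP-D3(BJ)/def2-SVP. At the saddle point the calculation has a bond order of 0.36 for C5-C2 at the transition state and a bond order of 0.23 for C5-C4, with a bond order of 1.45 for C4-C2. C5-C2 has made 35% of its change in bond order, and C5-C4 has made 24% of its change in bond order.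

Where between the two ends does this point lie? The two forming bonds have made 30% of their change in bond order on average, and the saddle point is early.

Which partner gives electrons? Partner B has given up 0.04 e of charge at the transition state, and partner A has taken up 0.04 e of charge at the transition state.

Now the energies: unless something else is named, an energy here is a free energy (harmonic, 1 atm) at ωB97M-V/def2-TZVP on geometries from B3LYP-D3(BJ)/def2-SVP in the gas phase and a barrier is counted from the complex of the two partners.

What does it cost to bend each partner into shape? The electronic distortion energy of partner B at B3LYP-D3(BJ)/def2-SVP in the gas phase, 4.9 kcal/mol, is larger than that of partner A, 0.4 kcal/mol. Beside these costs stands an electronic interaction energy of -6.0 kcal/mol between the two distorted partners at the transition state at B3LYP-D3(BJ)/def2-SVP in the gas phase.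

How high is the climb? The calculation arrives at a barrier of 12.0 kcal/mol at ωB97M-V/def2-TZVP//B3LYP-D3(BJ)/def2-SVP in the gas phase, in free energy (harmonic, 1 atm), above the complex of the two partners.

Where does the step end, with the new three-membered ring closed? The path closes with a reaction energy of -37.6 kcal/mol at ωB97M-V/def2-TZVP//B3LYP-D3(BJ)/def2-SVP in the gas phase, in free energy (harmonic, 1 atm), between the minima at the two ends of the path.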